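The first reaction is `C[C:7](C)=[NH:6].[H]/N=[CH:1]/[CH:3]=O>>[H]/N=[CH:1]/[C:7](C)(C)[NH:6][CH:3]=O`, and the second reaction is `C=[C:5]=[CH:8][C-:14]=[NH2+:10].[CH4:9]>>C=[CH:5]/[CH:8]=[C:14](/[NH2:10])[CH3:9]`.

The first reaction begins from an imine and an imino aldehyde. In the imine, the carbon C7 bears two methyl groups and a double bond to the nitrogen N6, and N6 carries one hydrogen. The imino aldehyde is a chain of two carbons: C1 is the carbon of a carbon-nitrogen double bond, C3 is the carbon of a formyl group, and a carbon-carbon bond links C1 to C3. Reading the product against these structures gives the changes. C3-C1 breaks, which cuts the formyl group away from C1. N6-C3 forms, and the formyl group is then bonded to N6. C7-C1 forms, and C7-N6 drops to a single bond. In the product, C7 has four neighbours, none of them hydrogen: its two methyl groups, C1 and N6. The carbon-nitrogen double bond at C1 and the carbon-oxygen double bond at C3 are drawn on both sides of the arrow. What is there at the end that was absent at the start is an amide link, with N6 bonded to the formyl carbon C3. Every hydrogen of the drawing ends on the atom that bore it at the start. These changes belong to the same step, and in the transition state C7, N6, C3 and C1 form a ring of four atoms. Each side of that ring is one of the four bonds just named.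

Each barrier is counted from the separated molecules; all stand at ωB97M-V/def2-TZVP on geometries from B3LYP-D3(BJ)/def2-SVP in the gas phase. A frequency calculation at B3LYP-D3(BJ)/def2-SVP gives the zero-point and thermal terms; the temperature is 298.15 K. The first reaction's barrier in kcal/mol: electronic energy 52.7; with zero-point energy 53.4; enthalpy 52.5; free energy (harmonic, 1 atm) 66.5; free energy (low modes after Grimme, 1 M) 64.6.

The second reaction brings methane to an open chain of four carbons with a nitrogen at its end. The chain opens with a methylene end doubly bonded to C5, and C5 is doubly bonded in turn to C8, which makes an allene unit. C8 bears one hydrogen and a single bond to C14. C14 carries a formal negative charge and a double bond to N10, and N10 carries two hydrogens and a formal positive charge. Methane enters with its carbon C9 and one of its hydrogens, H9. C9-H9 breaks, C9-C14 forms and C5-H9 forms: the methyl group of C9 ends on C14, and H9 ends on C5. Along the chain, three bonds change order. C14-N10 drops to a single bond, C14-C8 rises to a double bond and C8-C5 drops to a single bond. The double bond from C5 to the methylene end is drawn on both sides of the arrow. The formal charges on C14 and N10 are gone in the product, a neutral diene in which C14 bears an amino group, the nitrogen N10, and the methyl group of C9. In the transition state, five of the six named atoms form a ring, namely C9, H9, C5, C8 and C14, with N10 and the bond C14-N10 outside it.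

From electronic energy to free energy, the second reaction's barrier in kcal/mol reads 50.4 (electronic energy), 49.5 (zero-point energy added), 48.4 (enthalpy), 58.7 (free energy, harmonic, 1 atm), 56.7 (free energy, low modes after Grimme, 1 M).

Where the bonds to hydrogen sit in the two drawings opens the comparison: one or more of the bonds that form or break in the second reaction end at a hydrogen atom, in the first reaction none does; both start from two molecules and end as one; the two are paired because their electronic barriers lie within 5.0 kcal/mol, their heavy atoms within three, they share no molecule and are not of one class.

Both drawings show a new carbon-carbon bond and a carbon-nitrogen double bond that ends as a single bond. In both, the carbon of that double bond is also an end of the new carbon-carbon bond. The nitrogen is treated differently in the two drawings. In the first reaction it ends bonded to the formyl carbon, while in the second reaction it ends in an amino group with the neighbours it started with. Oxygen appears in the first reaction alone, in a formyl group that moves from carbon to nitrogen. Formal charges appear in the second reaction alone, on the chain that meets methane. The new functions at the end also differ: an amide link in the first reaction, a diene bearing an amino group in the second reaction.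

Moving the standard state from 1 atm to 1 M lowers both free-energy barriers by 1.9 kcal/mol at 298.15 K (RT ln 24.46): in each reaction two molecules become one saddle point. What is left of the last step once the standard state is set aside, 0.0 in the first reaction and -0.1 kcal/mol in the second, is the low modes' treatment after Grimme. The first reaction's barrier is the higher in both: by 2.3 kcal/mol in electronic energy and by 7.9 kcal/mol in free energy (low modes after Grimme, 1 M), a gap wider by 5.6 kcal/mol. Step by step, the first reaction's barrier less the second's changes by +1.6 with zero-point energy, by +0.2 on the way to enthalpy, by +3.7 on the way to free energy and by +0.1 kcal/mol in the last step; a plus raises the first reaction's barrier against the second's. The largest of the four parts is that of the step to free energy; in 42 of every 100 pairs of this kind (a hydrogen at the changing bonds in one reaction alone; both from two molecules to one) chosen as this one is, computed alike, in which one step leads at all, the same step leads. From enthalpy to free energy (harmonic, 1 atm) the first reaction's barrier shifts by +14.0 and the second reaction's by +10.3 kcal/mol; 3.7 kcal/mol lies between the two steps, and the higher one is the first reaction's. The first reaction: translation +10.7, rotation +5.8, vibrations -2.5 kcal/mol: together the step of +14.0 kcal/mol from enthalpy to free energy (harmonic, 1 atm). The second reaction's step from enthalpy to free energy (harmonic, 1 atm), +10.3 kcal/mol, by its parts: +10.0 from translation, +2.3 from rotation, -2.0 kcal/mol from vibrations. The gap between the two steps comes from the motion of whole molecules (translation and rotation), 4.2 kcal/mol; 0.5 kcal/mol of it is taken back by the vibrations; the larger of the two differences comes from the motion of whole molecules in 82 of 100 pairs of this kind in which this step leads. As in 67 of 100 pairs of this kind, the reaction with a hydrogen among the atoms whose bonds form or break has the lower zero-point step; this share is counted over all pairs of the kind, and asks only which zero-point step is the lower.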